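Take the step as drawn, `[Cl:9][C:1][Cl:6].CC[C:4]#[CH:3]>>CC[C:4]1=[CH:3][C@:1]1([Cl:9])[Cl:6]`, and start with the bonds that have to be made: C1-C3 and C1-C4. The step drawn here, read from left to right, is an addition of a singlet carbene to an alkyne (a cyclopropene forms). What are the molecules? On the left stands dichlorocarbene, `[Cl:9][C:1][Cl:6]`, whose C1 carries Cl6 and Cl9 and has no third partner. Beside it you have `[CH:3]#[C:4]CC`, a four-carbon alkyne with its triple bond C3-C4 at the end of the chain; C3 bears one hydrogen and C4 bears the ethyl group. And on the right? There you find `CC[C:4]1=[CH:3][C:1]1([Cl:9])[Cl:6]`, with a three-membered ring of C1, C3 and C4. Which bonds are gone? None is drawn as broken; C3-C4, triple on the left, is a double bond on the right. The new bonds give C1 four neighbours.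

By reaction energy is meant the difference between the separate, relaxed molecules of the two sides; the geometries come from B3LYP-D3(BJ)/def2-SVP and stay the same at both levels; all energies are electronic energies in the gas phase. For this step the calculation gives a reaction energy of -70.0 kcal/mol at M06-2X/def2-TZVP and of -67.1 kcal/mol at ωB97M-V/def2-TZVP; that is a shift of +2.9 kcal/mol. Within the class, over 239 counted steps, shifts run from +1.9 kcal/mol to +3.4 kcal/mol in eight cases of ten, with a median of +2.7 kcal/mol; this step, one of those counted, lies inside that span. For a further step in this class, its reaction energy at M06-2X/def2-TZVP plus 2.7 kcal/mol stands for the one at ωB97M-V/def2-TZVP, allowing 0.8 kcal/mol (how far the span above reaches from its median); the margin tells how well the one level can stand in for the other in this class, not how accurate either is. On this step: -70.0 kcal/mol plus 2.7 kcal/mol gives -67.3 kcal/mol; the value computed at ωB97M-V/def2-TZVP is -67.1 kcal/mol; the difference, 0.2 kcal/mol, is inside the margin.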